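`CO/[CH:5]=[CH:8]\[CH:9]=[CH2:7].O=C1OC[CH:3]=[CH:4]1`

Six atoms carry every change in this step: C7, C9, C8 and C5 of the diene `CO/[CH:5]=[CH:8]\[CH:9]=[CH2:7]`, and C3 and C4 of its partner `O=C1OC[CH:3]=[CH:4]1`. At the saddle point these reacting atoms form a ring of six, in the exo arrangement. What has to happen can be read from the drawn structures. C7-C3 forms and C5-C4 forms. C7-C9 drops to a single bond, C8-C5 drops to a single bond, and C3-C4 drops to a single bond. C9-C8 rises to a double bond. The methoxy group stays on C5, and C4 stays next to the carbonyl carbon of the lactone. The product is `CO[C@@H:5]1[CH:8]=[CH:9][CH2:7][C@@H:3]2COC(=O)[C@H:4]12`.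

A sceptic now asks what a barrier for this step means. A barrier is always a barrier at some level, so what must be known before any number is quoted? The level of the geometries comes before anything else: the saddle point and the minima on both sides were optimised at B3LYP-D3(BJ)/def2-SVP in the gas phase, and each further level is a single point on those structures. The convention must also be fixed: what follows is electronic energy at B3LYP-D3(BJ)/def2-SVP in the gas phase wherever nothing else is named, with each barrier counted from the separated molecules.

How high is the climb at each of the three levels? The answer comes in one line: with the saddle point and the minima on both sides kept as optimised at B3LYP-D3(BJ)/def2-SVP, the barrier in electronic energy above the separated molecules in the gas phase comes to 13.6 kcal/mol at B3LYP-D3(BJ)/def2-SVP, 18.9 kcal/mol at B3LYP-D3(BJ)/def2-TZVP and 20.3 kcal/mol at M06-2X/def2-TZVP.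

What does the step give back once both new bonds are closed? At the geometry's own level the calculation finds a reaction energy in electronic energy between the separate, relaxed molecules of the two sides at B3LYP-D3(BJ)/def2-SVP in the gas phase that comes to -38.4 kcal/mol. With the same functional name and the next basis set there is a reaction energy in electronic energy between the separate, relaxed molecules of the two sides at B3LYP-D3(BJ)/def2-TZVP//B3LYP-D3(BJ)/def2-SVP in the gas phase that comes to -29.5 kcal/mol. The third level yields a reaction energy in electronic energy between the separate, relaxed molecules of the two sides at M06-2X/def2-TZVP//B3LYP-D3(BJ)/def2-SVP in the gas phase that comes to -36.2 kcal/mol.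

By how much does the barrier differ from that of the geometry's own level? For the second level, set against B3LYP-D3(BJ)/def2-SVP, B3LYP-D3(BJ)/def2-TZVP//B3LYP-D3(BJ)/def2-SVP raises the barrier, counted from the separated molecules, by 5.3 kcal/mol, both in electronic energy in the gas phase. For the third, set against B3LYP-D3(BJ)/def2-SVP, M06-2X/def2-TZVP//B3LYP-D3(BJ)/def2-SVP raises the barrier, counted from the separated molecules, by 6.7 kcal/mol, both in electronic energy in the gas phase.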